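A: The forecaster thought first of a ring contraction. Here is the reactant, `O=[c:5]1[n:6][cH:9][nH]c[cH:3]1`, a six-membered ring with two nitrogens and a carbonyl carbon, C5. The product is `O=[C:5]=[N:6][C@H:9]1NC=[CH:3]1`, a four-membered ring that carries an isocyanate group on C9.

B: Which bonds have to move?

A: As drawn, C3-C9 forms across the ring and C5-C3 breaks. C5 then keeps only its oxygen and N6, and C9 ends up bonded to four atoms: N6, the ring nitrogen, C3 and a hydrogen.

B: What did the forecaster make of the barrier?

A: The forecaster reasoned that the reactant would give up the stabilisation of its cyclic conjugation in this step. It reasoned further that the small unsaturated ring would be costly to build. The forecaster pictured C3 migrating to a carbon that is not its neighbour, and it thought that keeping some bonding to both partners on the way would be geometrically awkward. The barrier was therefore expected to lie above those of ordinary pericyclic steps.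

B: And the geometry at the saddle point?

A: The forecaster assumed that the product would lie above the reactant in energy. It inferred that the transition state should therefore look like the product. The new bond was expected to be already fairly short, and the breaking bond was expected to be considerably stretched. The forecaster concluded that the transition state would be late.

B: Then to the calculation. Where does it start, geometrically?

A: With the four reacting atoms, C3, C5, N6 and C9, which form a ring of four at the transition state. For the new bond the optimised structure has a C3-C9 distance of 1.91 Å at the transition state. On that distance, the forecast of 2.10 Å for C3-C9 came out 0.19 Å too long. For reference, the finished bond shows a C3-C9 distance of 1.53 Å at the product end of the path.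

B: How is the bond that has to go?

A: It begins with a C5-C3 distance of 1.48 Å at the reactant end of the path, and the saddle point has a C5-C3 distance of 1.65 Å at the transition state. The forecast of 2.00 Å for C5-C3 came out 0.35 Å too long.

B: Lengths are one measure. What do the bond orders say?

A: A word on terms: by bond order is meant the Wiberg bond order in the IAO basis, by charge the IAO charge, at B3LYP-D3(BJ)/def2-SVP. The saddle point carries a C3-C9 bond order of 0.50 at the transition state and a C5-C3 bond order of 0.76. The two bonds to N6 come with a C9-N6 bond order of 1.25 and a C5-N6 bond order of 1.31.

B: How far along is each of the two main bonds?

A: In terms of progress, C3-C9 has covered 49% of the way to its product bond order, and C5-C3 has covered 29% of the way to its product bond order. As for the sequence, along the path C3-C9 changes before C5-C3, and the path runs in one stage.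

B: Do the charges move much?

A: The calculation finds 0.13 e on C9 at the reactant end of the path and 0.24 e on C9 at the transition state. For the migrating carbon it is -0.23 e on C3 at the reactant end of the path and -0.28 e on C3 at the transition state.

B: Where on the path does the saddle point then stand?

A: Over both bonds, on average the two forming and breaking bonds stand at 39% of their change in bond order. Concerning its position, the blind forecast that the transition state would be late does not hold: the saddle point is early.

B: Now the energies. By what convention?

A: Throughout, energies are given in electronic energy at ωB97M-V/def2-TZVP//B3LYP-D3(BJ)/def2-SVP in the gas phase, unless something else is named, and a barrier is counted from the minimum at the reactant end of the path. The two ends of the path are separated by a reaction energy of 40.1 kcal/mol in electronic energy between the minima at the two ends of the path at ωB97M-V/def2-TZVP//B3LYP-D3(BJ)/def2-SVP in the gas phase.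

B: How high is the climb?

A: The computed path has a barrier in electronic energy above the minimum at the reactant end of the path at ωB97M-V/def2-TZVP//B3LYP-D3(BJ)/def2-SVP in the gas phase that comes to 87.8 kcal/mol. For this height, the blind forecast of 68.0 kcal/mol for the barrier in electronic energy above the minimum at the reactant end of the path at ωB97M-V/def2-TZVP//B3LYP-D3(BJ)/def2-SVP in the gas phase came out 19.8 kcal/mol too low.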